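Let us start with what the forecaster could see, and what not. It had the drawn reactant `[H]/N=[C:5](/[O:1]C)[O:8][C:9]#[N:2]`, the two products `[C-]#[N+]OC` and `N=C=O`, and the list of bonds that change. It had no geometry, no energy and no bond order from any calculation.

We can read the same things off the board. C5 carries an imino nitrogen, the methoxy oxygen O1 and the oxygen O8. O8 is joined to C9, and C9 is triply bonded to N2. In the products O1 sits on N2, so O1-N2 forms. C5-O1 breaks and O8-C9 breaks. What is left around C5 is the fragment that keeps O8.

Now the forecaster's line of thought. The forecaster pictured O1, C5, O8, C9 and N2 closing into a cycle as the molecule falls apart in a single event. It reasoned that the nitrogen end of a cyano group would be a poor place to receive an oxygen atom. The new oxygen-nitrogen bond should be weak in the forecaster's view, while the carbon-oxygen bond given up at C5 should be strong. The forecaster judged the charge-separated product to be a high-energy isomer, and it concluded that the saddle point should lie toward the product side. From there the forecaster inferred that C5-O1 should be stretched well past an ordinary single bond. It thought that O1-N2 should still be incomplete yet already approaching its final length. Weak bond made, strong bonds lost, a cyclic arrangement forced around a linear terminus: the forecaster expected a costly climb.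

We turn to the optimised structures, bond by bond, beginning with the new bond. The saddle point shows an O1-N2 distance of 1.42 Å at the transition state, and the path ends with an O1-N2 distance of 1.31 Å at the product end of the path. On this distance, the blind forecast of 1.85 Å for O1-N2 at the transition state came out 0.43 Å too long.

Next the bond from C5 to the methoxy oxygen. We start from a C5-O1 distance of 1.32 Å at the reactant end of the path and find a C5-O1 distance of 1.68 Å at the transition state. The forecast of 1.98 Å for C5-O1 came out 0.30 Å too long.

For the remaining breaking bond the computed geometry has an O8-C9 distance of 1.30 Å at the reactant end of the path and an O8-C9 distance of 1.79 Å at the transition state.

How far has each bond come at that point? A word on terms: by bond order is meant the Wiberg bond order in the IAO basis, by charge the IAO charge, at B3LYP-D3(BJ)/def2-SVP. In these terms O1-N2 has made 85% of its change in bond order at the transition state, while C5-O1 has made 54% of its change in bond order. For the cyanate linkage, O8-C9 has made 53% of its change in bond order. We also note that on average the three forming and breaking bonds stand at 64% of their change in bond order. As to where the saddle point lies along the path, the blind forecast that the transition state would be late holds: this is a late transition state.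

That leaves the height. Our convention for energies: barriers are counted from the minimum at the reactant end of the path; unless something else is named they are given in electronic energy, in the gas phase, at ωB97M-V/def2-TZVP//B3LYP-D3(BJ)/def2-SVP. The calculation finds a barrier of 90.0 kcal/mol in electronic energy above the minimum at the reactant end of the path at ωB97M-V/def2-TZVP//B3LYP-D3(BJ)/def2-SVP in the gas phase. Against that figure, the blind forecast of 56.0 kcal/mol for the barrier in electronic energy above the minimum at the reactant end of the path at ωB97M-V/def2-TZVP//B3LYP-D3(BJ)/def2-SVP in the gas phase came out 34.0 kcal/mol too low.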